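`CC(=O)[C:5]#[N+:1][O-:9].CS/[CH:2]=[CH:4]/C`

Two bonds have to be made: C5-C2 forms and O9-C4 forms. None is marked as breaking. The partners are `CC(=O)[C:5]#[N+:1][O-:9]`, in which C5, N1 and O9 stand in a row with an acetyl group on C5, and `C/[CH:4]=[CH:2]/SC`, in which C2 bears the methylthio group and C4 a methyl group. As drawn, the triple bond C5-N1 becomes the double bond of the product, and C2-C4 drops to a single bond. The product `CS[C@H:2]1[C:5](C(C)=O)=[N:1][O:9][C@@H:4]1C` holds C2, C5, N1, O9 and C4 in a five-membered ring as drawn, with sulfur on the carbon next to C5 and the methyl group on the carbon next to O9. At the saddle point the reacting atoms form a ring of five atoms. The whole change is `CC(=O)[C:5]#[N+:1][O-:9].CS/[CH:2]=[CH:4]/C>>CS[C@H:2]1[C:5](C(C)=O)=[N:1][O:9][C@@H:4]1C`. How high does this saddle point lie above the two molecules, and how does the answer depend on the level named beside it? A convention is needed for that: unless something else is named, an energy here is an electronic energy at B3LYP-D3(BJ)/def2-SVP in the gas phase, and a barrier is counted from the separated molecules. The saddle point and the minima on both sides were optimised at B3LYP-D3(BJ)/def2-SVP, and every other level is a single point on those structures. At the geometry's own level the calculation finds a barrier of 8.7 kcal/mol in electronic energy above the separated molecules at B3LYP-D3(BJ)/def2-SVP in the gas phase. The ring closure comes with a -47.6 kcal/mol reaction energy in electronic energy between the separate, relaxed molecules of the two sides at B3LYP-D3(BJ)/def2-SVP in the gas phase. What does a different basis set give under the same name of functional? Here the result is a barrier of 7.4 kcal/mol in electronic energy above the separated molecules at B3LYP-D3(BJ)/6-31G(d)//B3LYP-D3(BJ)/def2-SVP in the gas phase. As for the shift, in electronic energy in the gas phase, the change from B3LYP-D3(BJ)/def2-SVP to B3LYP-D3(BJ)/6-31G(d)//B3LYP-D3(BJ)/def2-SVP lowers the barrier, counted from the separated molecules, by 1.3 kcal/mol. The product side is reached with a -51.3 kcal/mol reaction energy in electronic energy between the separate, relaxed molecules of the two sides at B3LYP-D3(BJ)/6-31G(d)//B3LYP-D3(BJ)/def2-SVP in the gas phase. The next level in the series yields a barrier of 14.3 kcal/mol in electronic energy above the separated molecules at M06-2X/6-311+G(d,p)//B3LYP-D3(BJ)/def2-SVP in the gas phase. Against the geometry's own level, in electronic energy in the gas phase, the change from B3LYP-D3(BJ)/def2-SVP to M06-2X/6-311+G(d,p)//B3LYP-D3(BJ)/def2-SVP raises the barrier, counted from the separated molecules, by 5.6 kcal/mol. Its single points on the minima lead to a -53.3 kcal/mol reaction energy in electronic energy between the separate, relaxed molecules of the two sides at M06-2X/6-311+G(d,p)//B3LYP-D3(BJ)/def2-SVP in the gas phase. What remains is the fourth level, for which the single points deliver a barrier of 14.4 kcal/mol in electronic energy above the separated molecules at ωB97M-V/def2-TZVP//B3LYP-D3(BJ)/def2-SVP in the gas phase. For the overall change it has a -53.6 kcal/mol reaction energy in electronic energy between the separate, relaxed molecules of the two sides at ωB97M-V/def2-TZVP//B3LYP-D3(BJ)/def2-SVP in the gas phase. Set beside the starting value, in electronic energy in the gas phase, the change from B3LYP-D3(BJ)/def2-SVP to ωB97M-V/def2-TZVP//B3LYP-D3(BJ)/def2-SVP raises the barrier, counted from the separated molecules, by 5.6 kcal/mol.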